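`C/[CH:3]=[CH:4]/[C:5](N)=[C:9](/C)N`

The bond to be made is C9-C3; no bond is broken outright, and C4-C3, C5-C4 and C5-C9 change their order in the reaction `C/[CH:3]=[CH:4]/[C:5](N)=[C:9](/C)N>>C[CH:3]1[CH:4]=[C:5](N)[C:9]1(C)N`. The steps classed with this one are steps that start from one molecule, taken from a public data set and computed anew; they share one pattern of bonds with it: a carbon-carbon bond forms, a carbon-carbon single bond becomes a double bond and two carbon-carbon double bonds become single bonds. The sorting looks at the changing bonds and at which of them share an atom, at nothing beyond in the molecule; the members hold up to 10 non-hydrogen atoms.

The reactant is an open-chain diene built on the four-carbon run C3, C4, C5, C9, with C4-C3 and C5-C9 drawn as double bonds and C5-C4 as the single bond between them. C3, one end of the run, carries a methyl group and one hydrogen. C4 carries one hydrogen, and C5 carries an amino group. C9, the opposite end, carries an amino group and a methyl group and has no hydrogen. The two ends of the diene, C3 and C9, are the atoms that become joined. In the same step C4-C3 drops to a single bond, C5-C9 drops to a single bond, and C5-C4 rises to a double bond. The product is a cyclobutene: the new C9-C3 bond closes a four-membered carbon ring, and C5-C4 is the double bond of that ring. C3 and C9 are now four-coordinate ring carbons, each with two ring neighbours and its own two substituents, and C4 and C5 are the alkene carbons.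

Counted from the minimum at the reactant end of the path: electronic energies, gas phase, geometries from B3LYP-D3(BJ)/def2-SVP throughout. Between B3LYP-D3(BJ)/def2-SVP and ωB97M-V/def2-TZVP this step's barrier moves by +0.7 kcal/mol: from 43.5 kcal/mol to 44.2 kcal/mol. The class's own record, 388 steps computed alike: a median move of +1.2 kcal/mol, eight of ten from -0.1 kcal/mol to +2.5 kcal/mol: this step lies inside that span. Here the allowance outweighs the class's median move, +1.2 kcal/mol; what carries over to a next step computed alike is the barrier at B3LYP-D3(BJ)/def2-SVP plus the class's median, with an allowance of 1.3 kcal/mol, as an estimate of the barrier at ωB97M-V/def2-TZVP: eight of ten or more of the counted steps lay inside. Taken as it is, this step's barrier at B3LYP-D3(BJ)/def2-SVP misses the one at ωB97M-V/def2-TZVP by 0.7 kcal/mol; adding the median gives 44.7 kcal/mol and leaves 0.5 kcal/mol: within the allowance. This step belongs to the 388 steps counted.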